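One bond has to be made and two have to be broken in `C[C:4](C)([S@+:8](c1ccncc1)[CH2-:7])[CH3:5]>>c1cc([S:8][CH3:7])ccn1.C[C:4](C)=[CH2:5]`: H5-C7 forms, H5-C5 breaks and C4-S8 breaks. The drawing is that of the 4-pyridyl member, and the other four members undergo the same change at the same named atoms. On the left of the arrow, S8 carries a formal positive charge and its methylene end, C7, a formal negative charge. S8 is also bonded to C4, a carbon with three methyl groups, and C5 is one of those methyl carbons. H5 thus travels from C5 to C7 while S8 lets go of C4. C5-C4 rises to a double bond, and the alkene `C=C(C)C` departs. The sulfur partner ends as a neutral molecule, `[CH3:7][S:8]c1ccncc1` for this member, with C7 now a methyl carbon.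

What varies is the group on S8, and the rest of the drawn reactant stays the same. That group stands directly on the atom that gives up C4-S8, and it is bonded to neither C5 nor H5. Its own atoms take no part in the bonds that form or break as drawn.

Three members carry a six-membered ring attached through a ring carbon: the 4-pyridyl group in `[CH2-][S@@+](c1ccncc1)C(C)(C)C`, with one ring nitrogen opposite the point of attachment; the 3,5-difluorophenyl group in `[CH2-][S@+](c1cc(F)cc(F)c1)C(C)(C)C`, with two fluorines, each two ring bonds from the point of attachment; and the 4-nitrophenyl group in `[CH2-][S@+](c1ccc([N+](=O)[O-])cc1)C(C)(C)C`, with a nitro group opposite the point of attachment. The dimethoxymethyl member `[CH2-][S@+](C(OC)OC)C(C)(C)C` carries an open chain, a single saturated carbon bearing two methoxy groups. The 2-furyl member `[CH2-][S@+](c1ccco1)C(C)(C)C` carries a five-membered ring with one oxygen, and that oxygen is bonded directly to the ring carbon attached to sulfur.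

Two questions are open. How high is the barrier for each group, and what else changes from member to member?

For the energies that come next, the level is ωB97M-V/def2-TZVP//B3LYP-D3(BJ)/def2-SVP in the gas phase, the energies are given in electronic energy and a barrier is counted from the reactant at its lowest located minimum, unless something else is named. In rising order of the barrier in electronic energy above the reactant at its lowest located minimum at ωB97M-V/def2-TZVP//B3LYP-D3(BJ)/def2-SVP in the gas phase: the 2-furyl member, 19.0 kcal/mol, and the dimethoxymethyl member, 19.3 kcal/mol, and the 3,5-difluorophenyl member, 19.4 kcal/mol, and the 4-pyridyl member, 19.6 kcal/mol, and the 4-nitrophenyl member, 20.0 kcal/mol, about the same. Across the five, the calculation gives a range of 1.0 kcal/mol between the lowest and the highest value of the barrier in electronic energy above the reactant at its lowest located minimum at ωB97M-V/def2-TZVP//B3LYP-D3(BJ)/def2-SVP in the gas phase in the series. Beside it stands a range of 2.0 kcal/mol between the lowest and the highest value of the barrier in electronic energy above the reactant at its lowest located minimum at B3LYP-D3(BJ)/def2-SVP in the gas phase in the series.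

Now the other end of the path: where do the separated products lie against the reactant? The computed answer begins with a reaction energy for the 4-pyridyl member of -31.8 kcal/mol in electronic energy between the separate, relaxed molecules of the two sides at ωB97M-V/def2-TZVP//B3LYP-D3(BJ)/def2-SVP in the gas phase. Next comes a reaction energy for the 3,5-difluorophenyl member of -30.8 kcal/mol in electronic energy between the separate, relaxed molecules of the two sides at ωB97M-V/def2-TZVP//B3LYP-D3(BJ)/def2-SVP in the gas phase. The ring with the nitro group brings a reaction energy for the 4-nitrophenyl member of -31.4 kcal/mol in electronic energy between the separate, relaxed molecules of the two sides at ωB97M-V/def2-TZVP//B3LYP-D3(BJ)/def2-SVP in the gas phase. The open chain gives a reaction energy for the dimethoxymethyl member of -32.4 kcal/mol in electronic energy between the separate, relaxed molecules of the two sides at ωB97M-V/def2-TZVP//B3LYP-D3(BJ)/def2-SVP in the gas phase. The five-membered ring has a reaction energy for the 2-furyl member of -31.4 kcal/mol in electronic energy between the separate, relaxed molecules of the two sides at ωB97M-V/def2-TZVP//B3LYP-D3(BJ)/def2-SVP in the gas phase.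

Back, then, to the saddle point and the bonds named at the start. For what follows on the transition state, the charges are IAO charges and the bond orders are of Wiberg's kind, in the IAO basis, at B3LYP-D3(BJ)/def2-SVP. How far along the path does that point lie? The transition state is early in all five members.

The hydrogen in transit comes next: how long is H5-C7 at that point? In rising order of the length of H5-C7 at the transition state: the 2-furyl member, 1.77 Å, and the dimethoxymethyl member, 1.77 Å, and the 4-nitrophenyl member, 1.79 Å, and the 4-pyridyl member, 1.79 Å, about the same; the 3,5-difluorophenyl member, 1.83 Å.

The carbon-sulfur bond is the next distance to ask about: how long is C4-S8 there? Three of the ring members show C4-S8 at 2.46 Å at the transition state of the 4-pyridyl member, C4-S8 at 2.40 Å at the transition state of the 3,5-difluorophenyl member and C4-S8 at 2.47 Å at the transition state of the 4-nitrophenyl member. The other two show C4-S8 at 2.42 Å at the transition state of the dimethoxymethyl member and C4-S8 at 2.44 Å at the transition state of the 2-furyl member.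

How do the bonds stand against one another within a single member? At the transition state of the 4-pyridyl member, H5-C5 and H5-C7 are about equally far along, and at the transition state of the 4-pyridyl member, H5-C5 is less advanced than C4-S8. At the transition state of the 4-nitrophenyl member, C4-S8 is further along than H5-C7. H5-C5 and H5-C7 are about equally far along at the transition state of the dimethoxymethyl member, and at the transition state of the dimethoxymethyl member, H5-C5 is less advanced than C4-S8.

S8 is the atom that holds the varied group, and it starts with a formal positive charge as drawn. What charge does it carry at the transition state? Three members carry 0.45 e on S8 at the transition state of the 4-pyridyl member, 0.48 e on S8 at the transition state of the 3,5-difluorophenyl member and 0.46 e on S8 at the transition state of the 4-nitrophenyl member. The other two carry 0.38 e on S8 at the transition state of the dimethoxymethyl member and 0.47 e on S8 at the transition state of the 2-furyl member.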